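The groups around the reacting atoms stand in the reaction as drawn: `CS[C:6]([O:4][C@@H:8](CC(F)F)[CH2:1]C)=[S:3]>>C/[CH:1]=[CH:8]\CC(F)F.CS[C:6](=[O:4])[SH:3]`. The step drawn here, read from left to right, is a Chugaev elimination. The reactant `C[CH2:1][C@H:8](CC(F)F)[O:4][C:6](=[S:3])SC` has a central carbon, C6, that carries three groups: a methylsulfanyl group, the doubly bonded sulfur S3 and the oxygen O4. O4 links C6 to C8, a stereocentre bearing one hydrogen, C1, and a methylene group that ends in a difluoromethyl group. C1 is a methylene carbon: it carries a methyl group and two hydrogens, one of them H1. On the product side stand two molecules. The alkene `C/[CH:1]=[CH:8]\CC(F)F` has C1 and C8 joined by a double bond, with the methyl group on C1 and the fluorinated chain on C8 drawn cis. The other product, `CS[C:6](=[O:4])[SH:3]`, has C6 bearing a methylsulfanyl group, a double bond to O4 and a single bond to S3, which carries the former H1. H1 passes from C1 to S3: the H1-S3 bond is new and the H1-C1 bond is gone. The C8-O4 bond is gone as well. C1-C8 rises to a double bond, O4-C6 rises to a double bond, and C6-S3 drops to a single bond. The six reacting atoms form a ring at the transition state. The energies are electronic, in the gas phase; by reaction energy is meant the difference between the separate, relaxed molecules of the two sides; one set of geometries, optimised at B3LYP-D3(BJ)/def2-SVP, serves both levels. This step's reaction energy is 16.0 kcal/mol at M06-2X/def2-TZVP and 15.1 kcal/mol at ωB97M-V/def2-TZVP: a shift of -0.9 kcal/mol. Among the 224 steps counted for this class, the shift has its median at -0.8 kcal/mol; -1.3 kcal/mol to -0.3 kcal/mol holds eight of ten; this step is among those counted and lies inside that span. For a further step of this class, the class's rule gives that step's reaction energy at ωB97M-V/def2-TZVP as the one at M06-2X/def2-TZVP less 0.8 kcal/mol, with a margin of 0.5 kcal/mol (how far that span reaches from its median); such a margin covers the move from one level to the other and says nothing of the error left at the second; a margin of more than half the median (0.5 kcal/mol on 0.8 kcal/mol) leaves the sign of the shift settled in eight cases of ten and its size open between -1.3 kcal/mol and -0.3 kcal/mol: what carries over is which way, not how far. For this step the rule yields 16.0 kcal/mol less 0.8 kcal/mol, that is 15.2 kcal/mol, against 15.1 kcal/mol at ωB97M-V/def2-TZVP, a gap of 0.1 kcal/mol, inside the margin; if the 0.8 kcal/mol is left out, the gap comes to 0.9 kcal/mol.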